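Five atoms make up the ring in which the bonds change at the saddle point of `[CH:8]#[N+:9][NH-:1].C/[CH:7]=[CH:3]/C#N>>C[C@@H:7]1[CH:8]=[N:9][NH:1][C@H:3]1C#N`: C8, N9 and N1 from one reactant, C7 and C3 from the other. One reactant, `[CH:8]#[N+:9][NH-:1]`, is a chain of three heavy atoms. C8 carries one hydrogen and is triple-bonded to N9, N9 bears a formal positive charge, and N1 carries one hydrogen and a formal negative charge. The two formal charges cancel, so this reactant is neutral overall. The other reactant, `C/[CH:7]=[CH:3]/C#N`, is an alkene with a C7-C3 double bond; C7 bears the methyl group, C3 bears the cyano group, and each of the two carries one hydrogen.

The labels of the product, `C[C@@H:7]1[CH:8]=[N:9][NH:1][C@H:3]1C#N`, fix the pairing of the chain ends with the alkene carbons. C8 is bonded to C7 and N1 is bonded to C3, so the methyl-bearing carbon stands next to C8 and the cyano-bearing carbon stands next to N1. The product is a five-membered ring, running C7, C8, N9, N1, C3 and back to C7. Two bonds form in this one step, C8-C7 and N1-C3. C7-C3 drops to a single bond, and C8-N9 is drawn as a double bond in the product. The product bears no formal charge. Each hydrogen stays on the atom that carries it in the reactants, and the cyano group keeps its triple bond. C7 and C3 are stereocentres in the product, each with four different substituents.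

How high is the saddle point of this step?

Each number in a solvent rests on single points at the gas-phase geometries, in electronic energy at B3LYP-D3(BJ)/def2-SVP, and is set against the gas phase; the barrier is counted from the complex of the two partners; up to 0.5 kcal/mol counts as about the same. The calculation gives a barrier of 9.2 kcal/mol in the gas phase for this step. In acetonitrile the conductor-like model lowers the barrier by 1.2 kcal/mol and SMD lowers it by 1.4 kcal/mol. In toluene the conductor-like model lowers the barrier by 0.6 kcal/mol and SMD lowers it by 0.6 kcal/mol. Of the two solvents in the conductor-like model, acetonitrile gives the lower barrier, by 0.6 kcal/mol. Charges are IAO charges. The labelled atoms are C8, N9 and N1 of the three-atom reactant and C7 and C3 of the alkene, and at them C8-C7 and N1-C3 form, C7-C3 drops to a single bond, and C8-N9 goes from a triple bond as drawn to a double bond as drawn. Signs aside, the labelled atoms bear 0.19 e less charge at the transition state than at the reactant end of the path. Take 100 steps computed alike whose labelled atoms bear over 0.10 e less charge, signs aside, at the transition state: acetonitrile in the conductor-like model lowers the barrier in 31 of them, leaves it about the same in 38 and raises it in 31; this step is among the 31 with the lower barrier; in SMD acetonitrile lowers this step's barrier.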